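The bonds to be made and broken are read from the labelled reaction `CC(C)Cc1cc[c:3]([C:6](=O)[N:4]=[N+:9]=[N-:5])cc1>>CC(C)Cc1cc[c:3]([N:4]=[C:6]=O)cc1.[N:9]#[N:5]`. As drawn, from left to right, this step is a Curtius rearrangement.

The reactant `CC(C)Cc1cc[c:3]([C:6](=O)[N:4]=[N+:9]=[N-:5])cc1` is an acyl azide built on a benzene ring. This six-membered ring carries two substituents para to each other: an isobutyl group on one ring carbon and, on the opposite ring carbon C3, the carbonyl carbon C6. The two ring neighbours of C3 each carry a hydrogen atom. C6 has three neighbours: C3, a doubly bonded oxygen atom and N4. The azide chain runs from N4 through N9 to N5, and it is drawn with a double bond between each neighbouring pair, a formal positive charge on N9 and a formal negative charge on N5. C6 stands between C3 and N4, and these two atoms share no bond in the reactant.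

One bond forms: C3-N4, between the ring carbon and the azide nitrogen attached to the carbonyl carbon. Two bonds break: C3-C6, which detaches the carbonyl carbon from the ring, and N4-N9, which cuts the azide chain between its inner and central nitrogen atoms. Two further bonds change order. C6-N4 rises to a double bond, and N9-N5 rises to a triple bond. The carbon-oxygen double bond at C6 stays as drawn, and no bond of the isobutyl group changes. In the isocyanate `CC(C)Cc1cc[c:3]([N:4]=[C:6]=O)cc1`, C3 now bears N4 of a new isocyanate group, and N9 and N5 make up dinitrogen, `N#N`, with no formal charge on either atom.

Counted from the reactant at its lowest located minimum; in this class one molecule passes through the saddle point; all at B3LYP-D3(BJ)/def2-SVP, geometries and harmonic frequencies too, as an ideal gas at 298.15 K and 1 atm. From electronic to Gibbs free energy a barrier adds three changes: zero-point energy, thermal enthalpy, and entropy times minus the temperature. In electronic energy 41.0 kcal/mol, in free energy 35.8 kcal/mol: this reaction's correction comes to -5.2 kcal/mol. One molecule keeps its translation and nearly all its rotation: the entropy term alone comes to -2.5 kcal/mol. In the 220 reactions counted for this class the median correction is -3.6 kcal/mol, four in five from -4.9 kcal/mol to -3.1 kcal/mol; here it lies under that range. For a further reaction of the class: its electronic barrier less 3.6 kcal/mol, margin 1.3 kcal/mol: enough in at least four of five counted reactions. What the median correction gives here, 37.4 kcal/mol, misses the computed 35.8 kcal/mol by 1.6 kcal/mol: outside the margin. This step's electronic barrier is better taken from ωB97M-V/def2-TZVP, which on the same geometries gives 32.1 kcal/mol.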